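The reactant `[N:3]#[C:4][CH:6]1CC=CC1` is a five-membered carbon ring with one double bond. Opposite that double bond sits the ring carbon C6, which carries one hydrogen, two ring methylene neighbours and a cyano group. The cyano group is attached through its carbon, C4, and C4 is triply bonded to the terminal nitrogen N3. In the product `[C-:4]#[N+:3][CH:6]1CC=CC1` the ring is drawn unchanged, with the double bond at the same place, but the two-atom group is turned round: N3 is now the atom joined to C6, it bears a formal positive charge, and C4 is terminal with a formal negative charge. With labels the step is `C1=CC[CH:6]([C:4]#[N:3])C1>>C1=CC[CH:6]([N+:3]#[C-:4])C1`.

Two bonds account for the whole change as drawn. C4-C6 breaks, and N3-C6 forms. The triple bond between C4 and N3 is drawn triple on both sides, and no ring bond is touched. The cyano group therefore has to pass from one of its ends to the other while staying at the same ring carbon, and a single saddle point lies between the two minima. That saddle point and the minima on both sides were optimised at B3LYP-D3(BJ)/def2-SVP in the gas phase; every other level enters as a single point on those same structures.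

Several things are open once the structures have been read. How high is the barrier for turning the group round? How does that number differ when the energy is evaluated at another level? What does the dispersion term contribute? How does the energy of the product minimum compare with that of the reactant minimum?

A convention is needed for the energies: what follows is electronic energy at B3LYP-D3(BJ)/def2-SVP in the gas phase wherever nothing else is named, with each barrier counted from the minimum at the reactant end of the path. The dispersion term comes before the other levels: at B3LYP-D3(BJ)/def2-SVP, in electronic energy, the D3(BJ) dispersion term moves the barrier, counted from the minimum at the reactant end of the path, by 0.7 kcal/mol, which counts as about the same. Next comes a level with another basis set: going from B3LYP-D3(BJ)/def2-SVP to M06-2X/def2-TZVP//B3LYP-D3(BJ)/def2-SVP, in electronic energy in the gas phase, lowers the barrier, counted from the minimum at the reactant end of the path, by 4.7 kcal/mol. For the remaining level, going from B3LYP-D3(BJ)/def2-SVP to ωB97M-V/def2-TZVP//B3LYP-D3(BJ)/def2-SVP, in electronic energy in the gas phase, lowers the barrier, counted from the minimum at the reactant end of the path, by 5.7 kcal/mol.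

The reaction energy between the two minima is treated in the same order of levels. The geometry's own level yields a reaction energy in electronic energy between the minima at the two ends of the path at B3LYP-D3(BJ)/def2-SVP in the gas phase that comes to 19.5 kcal/mol. With the dispersion term left out, the single points show a reaction energy in electronic energy between the minima at the two ends of the path at B3LYP/def2-SVP//B3LYP-D3(BJ)/def2-SVP in the gas phase that comes to 20.0 kcal/mol. The next level has a reaction energy in electronic energy between the minima at the two ends of the path at M06-2X/def2-TZVP//B3LYP-D3(BJ)/def2-SVP in the gas phase that comes to 19.4 kcal/mol, and the remaining one has a reaction energy in electronic energy between the minima at the two ends of the path at ωB97M-V/def2-TZVP//B3LYP-D3(BJ)/def2-SVP in the gas phase that comes to 19.7 kcal/mol.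

As for the barriers themselves, the barrier in electronic energy above the minimum at the reactant end of the path in the gas phase, always with the saddle point and the minima on both sides as optimised at B3LYP-D3(BJ)/def2-SVP, comes to 64.1 kcal/mol at B3LYP-D3(BJ)/def2-SVP, 64.7 kcal/mol at B3LYP/def2-SVP, 59.4 kcal/mol at M06-2X/def2-TZVP and 58.3 kcal/mol at ωB97M-V/def2-TZVP.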